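`[CH:5]#[N+:4][NH-:8].C/[CH:1]=[CH:7]/C1CCC1`

What does the group on C7 do to the barrier and the transition state when `C#[N+][NH-]` adds across a trans alkene, with cyclobutyl on C7 in one member and dimethoxymethyl in the other?

The cyclobutyl member is drawn as `[CH:5]#[N+:4][NH-:8].C/[CH:1]=[CH:7]/C1CCC1>>C[C@H:1]1[CH:5]=[N:4][NH:8][C@@H:7]1C1CCC1`, and the dimethoxymethyl member differs in its alkene alone, `C/[CH:1]=[CH:7]/C(OC)OC`. In both alkenes C1 carries a methyl group and C7 carries the varied group, attached through a single carbon. That carbon holds two oxygens in the dimethoxymethyl group and belongs to a four-membered ring in the cyclobutyl group. C5 of the dipole joins C1 and N8 joins C7, so a five-membered ring closes: C5-C1 and N8-C7 form, C5-N4 drops from a triple to a double bond, and C1-C7 drops to a single bond. The change therefore sits directly on an atom that gains a bond.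

From the structures one would expect the nitrile imine to act as the electron-rich partner. The forecaster reasoned that a poorer alkene would meet it at a lower barrier. It expected the cyclobutyl group to push a little electron density into the double bond. The forecaster thought that the ring would also get in the way of the new bond at C7. It assumed that the dimethoxymethyl group would take up about as much room there. The two oxygens should draw density out of the alkene and ease both new bonds. The forecaster pictured the hydrogen on N8 close to these oxygens, and that contact might help the approach a little further. The forecaster concluded that the dimethoxymethyl member would have the lower barrier and guessed a figure for the gap.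

Here the level is ωB97M-V/def2-TZVP//B3LYP-D3(BJ)/def2-SVP in the gas phase, energies are told in electronic energy and a barrier is measured from the separated molecules, save where something else is named. First the direction: the blind forecast that the dimethoxymethyl member would have the lower barrier holds: the barrier in electronic energy above the separated molecules at ωB97M-V/def2-TZVP//B3LYP-D3(BJ)/def2-SVP in the gas phase for the cyclobutyl member, 9.1 kcal/mol, is higher than that for the dimethoxymethyl member, 7.7 kcal/mol. The blind forecast of 1.5 kcal/mol for the gap by which the dimethoxymethyl member would lie below the other, both barriers taken in electronic energy above the separated molecules at ωB97M-V/def2-TZVP//B3LYP-D3(BJ)/def2-SVP in the gas phase, came out 0.1 kcal/mol too large, which counts as a hit. Put as a single difference, the barrier in electronic energy above the separated molecules at ωB97M-V/def2-TZVP//B3LYP-D3(BJ)/def2-SVP in the gas phase of the cyclobutyl member lies 1.4 kcal/mol above that of the dimethoxymethyl member.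

Now the transition states. Charges are IAO charges and bond orders are Wiberg bond orders in the IAO basis, at B3LYP-D3(BJ)/def2-SVP. The transition state is early in both members. The new bond at the atom carrying the group, N8-C7, comes up now beside C5-C1. At the transition state of the dimethoxymethyl member, C5-C1 and N8-C7 are about equally far along. Across the two members, the synchronicity at the transition state of the dimethoxymethyl member, 0.90, is larger than that at the transition state of the cyclobutyl member, 0.84. On C7 itself, the charge on C7 at the transition state of the cyclobutyl member, -0.12 e, is more positive than that at the transition state of the dimethoxymethyl member, -0.16 e. For the remaining measures, the two members are about the same in the mean share of their change in bond order that the two forming bonds have made, the charge on C5, the charge on N8 and the charge on C1, all at the transition state.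

The step ends in `C[C@H]1C=NN[C@@H]1C1CCC1` for one member and `COC(OC)[C@H]1NN=C[C@@H]1C` for the other, and the reaction energy in electronic energy between the separate, relaxed molecules of the two sides at ωB97M-V/def2-TZVP//B3LYP-D3(BJ)/def2-SVP in the gas phase for the dimethoxymethyl member, -70.0 kcal/mol, is lower than that for the cyclobutyl member, -68.0 kcal/mol. Last comes the other pair of barriers: the barrier in electronic energy above the separated molecules at B3LYP-D3(BJ)/def2-SVP in the gas phase for the dimethoxymethyl member, 4.1 kcal/mol, is lower than that for the cyclobutyl member, 5.6 kcal/mol.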